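`[CH2:7]=[NH+:2][CH2-:4].CC(C)(C)O[C:3](C)=[CH2:5]`

The ring of atoms in which the bonds change has five members at the saddle point, C7, N2, C4, C3 and C5, and they come from the two molecules of `[CH2:7]=[NH+:2][CH2-:4].CC(C)(C)O[C:3](C)=[CH2:5]>>CC(C)(C)O[C@@:3]1(C)[CH2:4][NH:2][CH2:7][CH2:5]1`. As drawn, from left to right, this step is a 1,3-dipolar cycloaddition of an azomethine ylide to an alkene.

In `[CH2:7]=[NH+:2][CH2-:4]` the three-atom unit runs from C7 through N2 to C4. N2 stands in the middle, carries a hydrogen and the formal positive charge, and is double-bonded to C7, while C4 carries the formal negative charge. C7 and C4 are both methylene ends, with two hydrogens each and no substituent. The partner `CC(C)(C)O[C:3](C)=[CH2:5]` has its carbon-carbon double bond between C3 and C5. C5 is a terminal methylene, and C3 carries a methyl group and the oxygen of a tert-butoxy group. The transition state is endo, with this methyl group as the reference group.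

Two bonds form: C7-C5 joins one methylene end of the ylide to the methylene of the alkene, and C4-C3 joins the other end to the substituted alkene carbon. In the same step C7-N2 drops to a single bond, and C5-C3 drops to a single bond. The product `CC(C)(C)O[C@:3]1(C)[CH2:5][CH2:7][NH:2][CH2:4]1` is a pyrrolidine, a five-membered ring with one nitrogen. Its N2 bears no formal charge, and C3 is now a stereocentre bearing the methyl group, the tert-butoxy oxygen, C4 and C5.

Harmonic frequencies, geometries and energies all come from B3LYP-D3(BJ)/def2-SVP; ideal gases, 1 atm each, 298.15 K; both barriers are heights above the separated molecules; throughout this class two molecules meet at the saddle point. The Gibbs free energy of activation is the electronic barrier plus the changes in zero-point energy and thermal enthalpy, plus the entropy term, which is minus the temperature times the change in entropy. This step's barrier: 3.5 kcal/mol in electronic energy, 17.4 kcal/mol in free energy; the correction is +13.9 kcal/mol. The entropy term alone comes to +13.1 kcal/mol: at the saddle point two molecules move as one unit, and free motion has turned into vibration. Over 170 counted steps of the class: a median correction of +14.3 kcal/mol, +13.3 kcal/mol to +15.2 kcal/mol for four in five; this step's correction lies inside that range. An estimate for a further step of the class: its electronic barrier and 14.3 kcal/mol on top, give or take 1.0 kcal/mol; at least four counted steps in five bear that out. For this step the sum is 17.8 kcal/mol, the computed barrier 17.4 kcal/mol: a gap of 0.4 kcal/mol, inside the margin.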